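The forecaster thought of a ring-closing electrocyclization on seeing this cation. It reasoned that the protonated oxygen would turn the five-carbon chain into a pentadienyl cation.

I want the atoms in front of me before going on. Here is the reaction with its labels: `CC(C)(C)O[C:3]([C:4](=[OH+])[CH:2]=[CH2:7])=[CH2:1]>>CC(C)(C)O[C:3]1=[C:4](O)[CH+:2][CH2:7][CH2:1]1`. I read the reactant along the chain. C1 is a methylene end, double-bonded to C3. C3 carries the tert-butoxy group through its oxygen. C3 is bonded to C4. C4 carries the protonated oxygen. C4 is bonded to C2, and C2 is double-bonded to C7, the other methylene end. That gives me five carbons in a row.

Now the product. C7-C1 forms, so the two ends join. C7-C2 drops to a single bond. C3-C1 drops to a single bond too. C3-C4 rises to a double bond. C2-C4 is drawn single on both sides, so I leave it to the bond orders. The formal positive charge stands on the oxygen in the reactant and on C2 in the product as drawn. The drawn product keeps the tert-butoxy group on C3 and carries a neutral hydroxyl on C4. I count the ring in the drawn product and get five members.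

Back to the forecaster's line of thought. The forecaster argued that the tert-butoxy group on C3 would be a strong donor. It reasoned that this donor should raise the electron density at C1. The forecaster expected it to stabilize the allyl cation developing in the new ring. It thought the protonated oxygen would polarize the system strongly as well. The forecaster pictured the open cation in the gas phase as a high-energy species that should close with release of energy. It concluded that all of these effects should push the same way, and it expected one figure for the barrier from them.

The forecaster reasoned that the transition state should be neither very early nor very late because the closure would release energy and the charge would be spread throughout. It guessed that the transition state would stand at the midpoint. It guessed a length for the forming C7-C1 bond to go with that midpoint.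

I have the forecast now. I commit to testing it item by item. Which question comes first? The height of the climb.

Energies come next. Unless something else is named, an energy here is an electronic energy at ωB97M-V/def2-TZVP on geometries from B3LYP-D3(BJ)/def2-SVP in the gas phase, and a barrier is counted from the minimum at the reactant end of the path. First I ask what a continuum medium does to the climb. Going from the gas phase to the SMD (solvation model based on density) continuum model of toluene at B3LYP-D3(BJ)/def2-SVP, in electronic energy, lowers the barrier, counted from the reactant at its lowest located minimum, by 1.9 kcal/mol. Next, going from the gas phase to the SMD (solvation model based on density) continuum model of acetonitrile at B3LYP-D3(BJ)/def2-SVP, in electronic energy, lowers the barrier, counted from the reactant at its lowest located minimum, by 4.0 kcal/mol. I go back to the gas phase for the barrier itself. The barrier in electronic energy above the minimum at the reactant end of the path in the gas phase, always with the saddle point and the minima on both sides as optimised at B3LYP-D3(BJ)/def2-SVP, comes to 8.4 kcal/mol at B3LYP-D3(BJ)/def2-SVP, 8.1 kcal/mol at B3LYP-D3(BJ)/6-31G(d), 10.0 kcal/mol at M06-2X/6-311+G(d,p), 9.6 kcal/mol at ωB97X-D/6-311+G(d,p) and 9.5 kcal/mol at ωB97M-V/def2-TZVP. The blind forecast of 12.0 kcal/mol for the barrier in electronic energy above the minimum at the reactant end of the path at ωB97M-V/def2-TZVP//B3LYP-D3(BJ)/def2-SVP in the gas phase was 2.5 kcal/mol too high. The energy balance of the step comes out as a -34.3 kcal/mol reaction energy in electronic energy between the minima at the two ends of the path at ωB97M-V/def2-TZVP//B3LYP-D3(BJ)/def2-SVP in the gas phase.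

Now the saddle point. The calculation finds a single imaginary frequency of 392i cm-1 there. The path runs in one stage. I look at the forming bond. The target is C7-C1 at 1.54 Å at the product end of the path. Next comes C7-C1 at 2.35 Å at the transition state. The forecast of 2.15 Å for C7-C1 was 0.20 Å too short.

Now I want bond orders, and those need a convention: charges are IAO charges and bond orders are Wiberg bond orders in the IAO basis, at B3LYP-D3(BJ)/def2-SVP. I go through the changing bonds one at a time. The new bond has a bond order of 0.34 for C7-C1 at the transition state. C7-C1 stands at 30% of its change in bond order. The other pair of bonds stands at a bond order of 1.48 for C7-C2 and a bond order of 1.41 for C3-C1. Then comes a bond order of 1.37 for C2-C4. As for where the saddle point lies along the path, the blind forecast that the transition state would be central does not hold: the transition state is early.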